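The bonds to be made and broken carry their atom labels in the reaction as drawn: `COC(=O)[N-:9]/[N+:4](C)=[N:2]/C.CC(=O)[C:3]#[CH:8]>>COC(=O)[N:9]1[N:4](C)[N:2](C)[C:3](C(C)=O)=[CH:8]1`. The step drawn here, read from left to right, is a 1,3-dipolar cycloaddition of an azimine to an alkyne. Two bonds have to be made, N2-C3 and N9-C8, and each of them joins one molecule to the other. On the left, the azimine `C/[N:2]=[N+:4](\C)[N-:9]C(=O)OC` is a chain of three nitrogens with N4 in the middle. N4 carries the formal positive charge and is double-bonded to N2, while the formal negative charge stands on N9. N9, the end that bonds to C8, bears a methoxycarbonyl group. N2, the end that bonds to C3, bears a methyl group. The alkyne partner is `[CH:8]#[C:3]C(C)=O`, a ketone on a carbon-carbon triple bond. C3 carries the acetyl group, and C8 is the terminal carbon with its one hydrogen. On the right stands one neutral molecule, `COC(=O)[N:9]1[CH:8]=[C:3](C(C)=O)[N:2](C)[N:4]1C`, with a five-membered ring of three nitrogens and two carbons. No link between labelled atoms is cut outright. N2-N4 drops to a single bond, and C3-C8 drops from a triple to a double bond. The formal charges on N4 and N9 are gone. For both reaction energies the reactant side's energy is taken off the product side's: a difference between the separate, relaxed molecules of the two sides; in this class two molecules become one; the level is B3LYP-D3(BJ)/def2-SVP in the gas phase, for geometries and harmonic frequencies too. In electronic energy the reaction energy is -72.5 kcal/mol, with zero-point energy -68.3 kcal/mol: this step's correction comes to +4.2 kcal/mol. Joining two molecules into one turns part of their free motion into vibrations; each vibration holds zero-point energy even at absolute zero, and the product side carries more of that energy. For the 22,029 computed steps of whatever class in which two molecules become one, the largest with 28 non-hydrogen atoms, the middle one of the corrections is +4.5 kcal/mol; four in five stay between +3.4 kcal/mol and +5.6 kcal/mol; so a step of no known class is estimated by its electronic reaction energy plus 4.5 kcal/mol, with 1.1 kcal/mol as the margin. That margin comes from the classes counted, most of them cycloadditions, and holds less often outside them. For the 413 steps counted in this class alone the correction has a median of +4.1 kcal/mol and spans +3.6 kcal/mol to +4.5 kcal/mol in four cases of five; the step told here stands inside that range. The finer rule puts the reaction energy with zero-point energy of a further step of the class at its electronic reaction energy plus 4.1 kcal/mol, margin 0.5 kcal/mol (how far that range reaches from its median); neither margin says how accurate a reaction energy is at this level: each measures the spread of the correction. On this step the coarser rule gives -68.0 kcal/mol against -68.3 kcal/mol computed: 0.3 kcal/mol apart, inside the coarser rule's margin of 1.1 kcal/mol. Worked with the class's median, -72.5 kcal/mol plus 4.1 kcal/mol comes to -68.4 kcal/mol, 0.1 kcal/mol from the computed -68.3 kcal/mol, inside the class's margin of 0.5 kcal/mol; on this step the class's rule is the closer of the two. With the geometries unchanged, a better level, ωB97M-V/def2-TZVP, gives this step an electronic reaction energy of -69.6 kcal/mol.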